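`[H]/[N:7]=[C:9](\C)C[CH2:8][CH:5](O)[NH2:6]`

How are C8-C9 and N7-H6 made and C5-C8 and N6-H6 broken in the step `[H]/[N:7]=[C:9](\C)C[CH2:8][CH:5](O)[NH2:6]>>[H]/[N:6]=[CH:5]\O.C[C:9]1([NH2:7])C[CH2:8]1`?

The steps classed with this one are steps that start from one molecule, taken from two public data sets and computed anew; they share one pattern of bonds with it: a carbon-carbon bond forms, a hydrogen-nitrogen bond forms, a carbon-carbon bond breaks, a hydrogen-nitrogen bond breaks, a carbon-nitrogen single bond becomes a double bond and a carbon-nitrogen double bond becomes a single bond. The class takes in which changing bonds share an atom and leaves out all else in a structure; in size the members go up to 10 non-hydrogen atoms.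

The reactant is one open-chain molecule. At one end of the chain, C9 carries a methyl group and a double bond to N7, and N7 bears one hydrogen. A methylene group links C9 to C8, which is a methylene carbon as well. C8 is bonded to C5, and C5 bears one hydrogen, a hydroxyl group and the amino nitrogen N6. H6 is one of the two hydrogens on N6.

The chain is cut where C5-C8 breaks, and C8 receives a new partner when C8-C9 forms. H6 passes between the two nitrogens: N6-H6 breaks and N7-H6 forms. In the same step C5-N6 rises to a double bond and C9-N7 drops to a single bond. At the saddle point the six atoms C5, N6, H6, N7, C9 and C8 form a ring.

One molecule gives two. One product contains a new ring of three carbons, made up of C8, C9 and the methylene carbon between them, and its C9 now bears an amino group, with the former H6 on N7. The other product is a one-carbon molecule, in which N6 now bears a single hydrogen.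

In this class one molecule passes through the saddle point; level, geometries and harmonic frequencies: B3LYP-D3(BJ)/def2-SVP; an ideal gas, 298.15 K, 1 atm; barriers count from the minimum at the reactant end of the path. A Gibbs free energy of activation adds to the electronic barrier the changes in zero-point energy, thermal enthalpy and, times minus the temperature, entropy. The electronic barrier of this step, 69.4 kcal/mol, becomes 65.7 kcal/mol in free energy: the correction amounts to -3.7 kcal/mol. 39 steps of the class are counted: their median correction is -3.1 kcal/mol, and four of five run from -4.5 kcal/mol to -2.0 kcal/mol; this step's correction lies inside that range. An estimate for a further step of the class: its electronic barrier with 3.1 kcal/mol taken off, give or take 1.4 kcal/mol; at least four counted steps in five bear that out. 69.4 kcal/mol less 3.1 kcal/mol leaves 66.3 kcal/mol; computed: 65.7 kcal/mol; the gap, 0.6 kcal/mol, lies inside the margin. With the geometries unchanged, a better level, ωB97M-V/def2-TZVP, gives this step an electronic barrier of 77.9 kcal/mol.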